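The cyclopropane `N[CH:3]1C[C:2]1(N)[OH:5]` carries an amino group and a hydroxyl group on ring carbon C2, and a second amino group on the neighbouring ring carbon C3. The hydroxyl group is O5 with its hydrogen H5. The partner `[CH2:9]=[NH:4]` is an imine made of the methylene carbon C9 and the nitrogen N4. With labels, the step is `N[CH:3]1C[C:2]1(N)[OH:5].[NH:4]=[CH2:9]>>N[CH:3](C[C:2](N)=[O:5])[CH2:9][NH2:4]`.

Which bonds must change? C3-C9 forms and N4-H5 forms. C3-C2 breaks, which opens the three-membered ring, and O5-H5 breaks. C2-O5 rises to a double bond and C9-N4 drops to a single bond. The product `[NH2:4][CH2:9][CH:3](N)C[C:2](N)=[O:5]` is an open chain with an amide group at C2. The six reacting atoms O5, H5, N4, C9, C3 and C2 make up a ring at the transition state.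

What would one expect from the structures alone? The forecaster reasoned that the amino group on C3 should make carbanion character at C3 costly. It reasoned that the carbon skeleton would reorganize only once the oxygen was alkoxide-like, so the proton should move ahead of the carbon atoms. The forecaster therefore pictured one saddle point but a path in two stages, with the proton expected to go over and the carbon-carbon changes expected to come on the descent. The forecaster judged that the transition state would be central. The forecaster thought that the proton would be shared between oxygen and nitrogen at the saddle, so that the loss of one bond to hydrogen and the making of the other should be one coupled motion. For the height it expected opening of the ring to help and the imine nitrogen to be a weak base.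

Two conventions are needed for what comes next. On the energies, what follows is electronic energy at B3LYP-D3(BJ)/def2-SVP in the gas phase wherever nothing else is named, with each barrier counted from the complex of the two partners. On the electronic descriptors, the charges are IAO charges and the bond orders are of Wiberg's kind, in the IAO basis.

Where do the atoms stand on the way up? The things to look at are the ring bond, the proton between O5 and N4, and the gap between C3 and C9. The calculation gives this much: 26% into the stretch of the path in which the bonds change, the electronic energy at B3LYP-D3(BJ)/def2-SVP in the gas phase stands at 22.2 kcal/mol above the complex of the two partners; C3-C9 is 2.50 Å long (bond order 0.14), N4-H5 is 1.54 Å long (0.23), C3-C2 is 1.84 Å long (0.60), O5-H5 is 1.02 Å long (0.65). The forecast that the proton would move ahead of the carbon atoms does not hold at this point: the ring bond C3-C2 is already well stretched while H5 is still on O5.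

Where does the saddle point lie? According to the calculation, the transition state lies at 34% of the stretch of the path in which the bonds change. On its position: the blind forecast that the transition state would be central does not hold: judged by how far the bond changes have come, the transition state is early.

How do the two bonds to H5 relate? At the saddle point, O5-H5 and N4-H5 are about equally far along at the transition state. On the sequence: the blind forecast that the two bonds would change together along the path holds: along the path O5-H5 and N4-H5 change together.

How many stages does the path have? On its shape: the forecast that the path would run in two stages does not hold: the path has a single stage.

How high is the climb? The calculation gives a 24.4 kcal/mol barrier in electronic energy above the complex of the two partners at B3LYP-D3(BJ)/def2-SVP in the gas phase. A second functional on the same geometries gives a 32.0 kcal/mol barrier in electronic energy above the complex of the two partners at ωB97M-V/def2-TZVP//B3LYP-D3(BJ)/def2-SVP in the gas phase. On the height: the blind forecast of 23.0 kcal/mol for the barrier in electronic energy above the complex of the two partners at B3LYP-D3(BJ)/def2-SVP in the gas phase came out 1.4 kcal/mol too low, which counts as a hit.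

What remains is the product end, where the length of the new carbon-carbon bond and the distance across the opened ring are the things to read. There, 99% into the stretch of the path in which the bonds change, the electronic energy at B3LYP-D3(BJ)/def2-SVP in the gas phase stands at -33.9 kcal/mol above the complex of the two partners; C3-C9 is 1.72 Å long (bond order 0.90), N4-H5 is 1.02 Å long (0.88), C3-C2 is 2.31 Å long (0.03), O5-H5 is 1.90 Å long (0.04).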